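Look at what sits on and next to the reacting atoms in this reaction: `C[C:5]#[N+:6][N-:1][C:8](c1ccc(Br)cc1)=[CH2:4]>>C[C:5]1=[N:6][N:1]=[C:8](c2ccc(Br)cc2)[CH2:4]1`. On the left, C5 carries a methyl group and is drawn with a triple bond to N6. C8 carries a phenyl ring with a bromine in the para position, and it is drawn with a double bond to C4. C4 is a methylene end with two hydrogens. Between C5 and C8 stand two nitrogens: N6 with a formal positive charge, and N1 with a formal negative charge. As drawn, from left to right, this step is a 1,5-electrocyclisation of an N-vinyl nitrile imine.

Now walk along the molecule with me. What do you have? A chain of five atoms: C5, N6, N1, C8, C4. Which two atoms are joined on the right that are apart on the left? The two ends of that chain, C5 and C4, and C5-C4 is the one new bond. What else do you see when you set the two sides against each other? C5-N6 drops from a triple to a double bond. C8-C4 drops to a single bond. N1-C8 rises to a double bond. And N1-N6? You find it drawn as a single bond on both sides. Does the aryl group take part? The phenyl ring and its bromine hold no bond that changes, and neither does the methyl group. Do any hydrogens move? Look at C4: both of its hydrogens are still there on the right. What is new in the product is a five-membered ring, closed by C5-C4, in which both nitrogens are neutral and C4 is a ring methylene between C5 and C8.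

Counted from the reactant at its lowest located minimum; in this class one molecule passes through the saddle point; all at B3LYP-D3(BJ)/def2-SVP, geometries and harmonic frequencies too, as an ideal gas at 298.15 K and 1 atm. A Gibbs free energy of activation adds to the electronic barrier the changes in zero-point energy, thermal enthalpy and, times minus the temperature, entropy. This reaction's barrier: 17.1 kcal/mol in electronic energy, 17.5 kcal/mol in free energy; the correction is +0.4 kcal/mol. One molecule keeps its translation and nearly all its rotation: the entropy term alone comes to +1.8 kcal/mol. In the 99 reactions counted for this class the median correction is +0.7 kcal/mol, four in five from -0.1 kcal/mol to +1.2 kcal/mol; here it lies inside that range. A margin of 0.8 kcal/mol around the electronic barrier plus 0.7 kcal/mol took in at least four in five of these reactions: keep it for a further reaction. Here: 17.1 kcal/mol plus 0.7 kcal/mol makes 17.8 kcal/mol, against 17.5 kcal/mol computed: 0.3 kcal/mol apart, inside the margin.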